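`C[Se@@:1](=[O:3])[C:5]1(C=O)CCCCC[CH2:8]1>>C[Se:1][OH:3].O=C[C:5]1=[CH:8]CCCCC1`

`C[Se@:1](=[O:3])[C:5]1(C#N)CCCCC[CH2:8]1>>C[Se:1][OH:3].N#C[C:5]1=[CH:8]CCCCC1`

The two reactions shown share their class: either one, taken from left to right as drawn, is a selenoxide syn elimination.

Single change between the two structures: the formyl member has a formyl group where the cyano member has a cyano group. In each member that group sits on C5, on the left-hand side and on the right-hand side alike, directly on an atom whose bonds change. The left-hand side of each reaction is one molecule, built on a seven-membered carbon ring. C5 in that ring bears the selenium atom Se1, which carries a methyl group and a double bond to the oxygen O3; the ring neighbour C8 bears the hydrogen H8. Through C5, the changed group is next to Se1 and C8. The right-hand side is two molecules. One is the small selenium compound, identical for both members, with a methyl group on Se1, O3 on Se1 and the former H8 on O3. The other is the seven-membered ring, with C5 and C8 as its two alkene carbons and the changed group on C5. The H8-O3 bond forms. The H8-C8 bond breaks, and the C5-Se1 bond breaks. The C8-C5 bond rises to a double bond, and the Se1-O3 bond drops to a single bond.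

One definition serves both members: right-hand side less left-hand side, taken between the separate, relaxed molecules of the two sides; the four reaction energies are electronic energies, computed for the gas phase; lower means more negative or less positive, and a lower member is named only where the two differ by more than 1.0 kcal/mol; the structures of reactants and products were optimised once, at B3LYP-D3(BJ)/def2-SVP, and both levels use them.

The formyl member's reaction energy at M06-2X/def2-TZVP amounts to -5.9 kcal/mol, the cyano member's to -4.0 kcal/mol; the two differ by 1.9 kcal/mol, with the formyl member the lower.

At ωB97M-V/def2-TZVP the formyl member shows a reaction energy of -4.9 kcal/mol, the cyano member one of -2.9 kcal/mol: the formyl member is lower in reaction energy by 2.0 kcal/mol.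

The difference, the cyano member's reaction energy less the formyl member's, is itself a reaction energy: that of a formal exchange, the cyano member's reaction run forwards and the formyl member's run backwards.

Between M06-2X/def2-TZVP and ωB97M-V/def2-TZVP the shifts in reaction energy are +1.0 kcal/mol for the formyl member, +1.1 kcal/mol for the cyano member; with its sign, the difference is +1.9 kcal/mol before and +2.0 kcal/mol after the change, 0.1 kcal/mol apart.

For 75 counted pairs from 78 reactions of the class, by size, reaction energies shift by 0.9 kcal/mol in the median and differences change by 0.3 kcal/mol; eight in ten differences change by no more than 0.5 kcal/mol; ranking is possible at M06-2X/def2-TZVP for 48 pairs: at ωB97M-V/def2-TZVP the ranking comes out the same in 41, opposite in none, too close to call in 7; the pairs counted for the class include this pair.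

Looking ahead to the next pair of this class, take the difference at ωB97M-V/def2-TZVP to be its value at M06-2X/def2-TZVP: within 0.5 kcal/mol of that value eight times out of ten; the ranking is kept in 41 of 48 ranked pairs; a difference changes by 0.3 kcal/mol in the median, a reaction energy on its own shifts by 0.9 kcal/mol: at least twice as much; agreement between the two settings is counted; the accuracy of either level is a separate matter.

For this pair the rule is off by 0.1 kcal/mol, a miss within the 0.5 kcal/mol that covers eight pairs in ten; the ranking is the same both times: the formyl member lies lower at M06-2X/def2-TZVP and at ωB97M-V/def2-TZVP.

How often such an estimate holds was counted on some computed cases of the class; for further cases it may hold less often.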